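Notes to self on this cycloaddition. Start from the drawings. One partner is `[CH:2]#[N+:8][CH2-:7]`: three heavy atoms in a row, C2 bearing one hydrogen, N8 with the formal positive charge, and C7 a methylene end with the formal negative charge. The other partner is `CC(=O)O[CH:6]=[C:5](C)C`: C6 carries a hydrogen and the oxygen of the acetate group, C5 carries two methyl groups. In the product `CC(=O)O[C@H:6]1[CH:2]=[N:8][CH2:7][C:5]1(C)C` the five atoms C6, C2, N8, C7 and C5 make a ring. C2-C6 forms and C7-C5 forms, C2-N8 drops from a triple to a double bond, and C6-C5 drops to a single bond. C5 ends up with four carbon neighbours.

What would one say without numbers? The forecaster reasoned that both partners push electrons toward their reacting ends, so the orbital match should be poor. It also expected the two methyl groups on C5 to get in the way of the incoming C7. Both effects should push the barrier up, though the forecaster thought that the dipole's own reactivity would keep it moderate. For the reaction energy the forecaster argued that two pi bonds would be traded for two sigma bonds and that a high-energy, charge-separated species would be quenched into an ordinary cyclic imine, so a strongly negative value was expected.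

Convention before any energy: energies are given in electronic energy at ωB97M-V/def2-TZVP//B3LYP-D3(BJ)/def2-SVP in the gas phase, unless something else is named, and a barrier is counted from the separated molecules. For this saddle point the calculation finds a barrier in electronic energy above the separated molecules at ωB97M-V/def2-TZVP//B3LYP-D3(BJ)/def2-SVP in the gas phase that comes to 11.5 kcal/mol. The blind forecast of 14.0 kcal/mol for the barrier in electronic energy above the separated molecules at ωB97M-V/def2-TZVP//B3LYP-D3(BJ)/def2-SVP in the gas phase came out 2.5 kcal/mol too high. Across the whole step comes a reaction energy in electronic energy between the separate, relaxed molecules of the two sides at ωB97M-V/def2-TZVP//B3LYP-D3(BJ)/def2-SVP in the gas phase that comes to -74.1 kcal/mol. On that quantity, the blind forecast of -52.0 kcal/mol for the reaction energy in electronic energy between the separate, relaxed molecules of the two sides at ωB97M-V/def2-TZVP//B3LYP-D3(BJ)/def2-SVP in the gas phase came out 22.1 kcal/mol too high.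

Now the point of these notes: the same saddle point can be quoted with other numbers. The starting point of the count is one choice. The two partners form a complex on the way in, and counting from there yields a barrier in electronic energy above the complex of the two partners at ωB97M-V/def2-TZVP//B3LYP-D3(BJ)/def2-SVP in the gas phase that comes to 16.5 kcal/mol. At the geometry's own level, counted from the complex of the two partners the barrier in electronic energy at B3LYP-D3(BJ)/def2-SVP in the gas phase is 6.3 kcal/mol higher than counted from the separated molecules. One caution: in a basis of this size each partner borrows the other's basis functions once the two are close, which lowers the complex and the transition state by a few kcal/mol against the separated molecules (basis-set superposition).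

Next choice, the level on fixed geometries: on the geometries optimised at B3LYP-D3(BJ)/def2-SVP, the saddle point's and those of the minima on both sides, the barrier in electronic energy above the separated molecules in the gas phase comes to 8.8 kcal/mol at B3LYP-D3(BJ)/def2-SVP, 9.8 kcal/mol at M06-2X/6-311+G(d,p), 8.1 kcal/mol at PBE0-D3(BJ)/def2-SVP, 11.3 kcal/mol at ωB97X-D/def2-SVP and 11.5 kcal/mol at ωB97M-V/def2-TZVP. Against the geometry's own level, in electronic energy in the gas phase, the change from B3LYP-D3(BJ)/def2-SVP to ωB97X-D/def2-SVP//B3LYP-D3(BJ)/def2-SVP raises the barrier, counted from the separated molecules, by 2.4 kcal/mol. For another functional, in electronic energy in the gas phase, the change from B3LYP-D3(BJ)/def2-SVP to M06-2X/6-311+G(d,p)//B3LYP-D3(BJ)/def2-SVP moves the barrier, counted from the separated molecules, by 0.9 kcal/mol, which counts as about the same. Likewise, in electronic energy in the gas phase, the change from B3LYP-D3(BJ)/def2-SVP to PBE0-D3(BJ)/def2-SVP//B3LYP-D3(BJ)/def2-SVP moves the barrier, counted from the separated molecules, by 0.8 kcal/mol, which counts as about the same.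

Finally the medium. With acetonitrile, going from the gas phase to a conductor-like polarizable continuum model of acetonitrile at B3LYP-D3(BJ)/def2-SVP, in electronic energy, raises the barrier, counted from the separated molecules, by 2.2 kcal/mol, and going from the gas phase to the SMD (solvation model based on density) continuum model of acetonitrile at B3LYP-D3(BJ)/def2-SVP, in electronic energy, raises the barrier, counted from the separated molecules, by 1.9 kcal/mol. With toluene, going from the gas phase to a conductor-like polarizable continuum model of toluene at B3LYP-D3(BJ)/def2-SVP, in electronic energy, raises the barrier, counted from the separated molecules, by 1.2 kcal/mol, and going from the gas phase to the SMD (solvation model based on density) continuum model of toluene at B3LYP-D3(BJ)/def2-SVP, in electronic energy, moves the barrier, counted from the separated molecules, by 0.9 kcal/mol, which counts as about the same.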